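`[Rh+2:2]<-1<-2<-3<-4([O:1]C(=[O:5])C(C)(C)C)(<-[n:3]5c(-c6[cH:6]cccc6)c6c(nc5-c5ccc(C)cc5)ccc(Cl)c6)<-[cH]5[cH]1[cH]4[cH-]3[cH]52`

The organic partner, a chloroquinazoline, sits on the rhodium centre Rh2 through its ring nitrogen N3, with a phenyl group on the carbon at one side of N3 and a tolyl group on the carbon at the other side, while the chlorine lies on the fused benzene ring: `[Rh+2:2]<-1<-2<-3<-4([O:1]C(=[O:5])C(C)(C)C)(<-[n:3]5c(-c6[cH:6]cccc6)c6c(nc5-c5ccc(C)cc5)ccc(Cl)c6)<-[cH]5[cH]1[cH]4[cH-]3[cH]52>>[Rh+2:2]1<-2<-3<-4<-5(<-[n:3]6c(c7cc(ccc7nc6-c6ccc(C)cc6)Cl)-c6[c:6]1cccc6)(<-[cH]1[cH-]5[cH]4[cH]3[cH]12)<-[O:1]=C([OH:5])C(C)(C)C`. A neural network potential named OrbMol v2 yielded both energies and geometries. Arrows mark ligand atoms that lend electrons to the metal, and arrows from neighbouring carbons stand for one side-on hold. The ligands of Rh2 at the start include cyclopentadienyl and pivalate. The pivalate holds Rh2 through O1, and its other oxygen, O5, stands free of the metal. C6 is an ortho carbon of the phenyl group and carries H6. What happens here is a carbon-hydrogen cleavage at rhodium in which a bound carboxylate takes the hydrogen. As drawn, Rh2-C6 and H6-O5 form, and C6-H6 breaks. The final form therefore contains a metal ring through Rh2, N3 and C6, and pivalic acid stays on the metal through O1, with its hydroxyl group at O5. Does C6 touch the metal before the step begins? Though it is not drawn, at the start C6 is in contact with Rh2. Does the barrier include the opening of the chelate? Opening the carboxylate chelate comes before this step and is not in the barrier. This is a single step of the cycle, from a complex treated as formed. What charge does the complex carry? The whole is a cation with one charge, taken without a counterion. The shape at each point follows from the distances along the path of H6, which travels from C6 to O5. In the starting form C6-H6 is 1.08 Å, at the top of the barrier 1.28 Å. H6-O5 is 1.38 Å at the top of the barrier and 0.98 Å in the final form. The new metal-carbon bond appears in the next distance. Rh2-C6 comes to 2.21 Å at the top of the barrier, against 2.52 Å in the starting form and 2.01 Å in the final form. The angle C6-H6-O5 measures 162° at the top of the barrier. Around the metal, the bond to the pivalate and the angles at Rh2 complete the picture. In the starting form Rh2-O1 is 2.03 Å, at the top of the barrier 2.07 Å, in the final form 2.14 Å. At the top of the barrier the angle N3-Rh2-C6 is 78°, in the final form 79°. The angle O1-Rh2-C6 measures 100° at the top of the barrier. The energies come last. OrbMol v2 aims to copy ωB97M-V/def2-TZVPD, and a small network trained at this level on similar steps corrected the electronic energies. The electronic energies hold no zero-point energy, while a hydrogen moves in this step. The measure is gas-phase electronic energy, from the first minimum. The step requires a climb of 10.8 kcal/mol to the saddle point. One starting conformer lies behind the barrier. The second minimum sits 7.0 kcal/mol below the first, which leaves a barrier of 17.8 kcal/mol for the way back.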